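Student: How does `C#CCCCC` come apart into `C=CC` and `C=C=C`, and what does the path between them look like?

Tutor: Start with the drawing, `C[CH2:4][CH2:1][CH2:5][C:9]#[CH:3]>>C[CH:4]=[CH2:1].[CH2:3]=[C:9]=[CH2:5]`. The chain ends on one side in a triple bond between C9 and the terminal carbon C3. C5 is a methylene group next to that triple bond, and C1 is the methylene group next to C5. C4 comes next; it carries the hydrogen H4 and a methyl group. No heteroatom and no formal charge appears anywhere. Now the bonds. C3-H4 forms. C4-H4 breaks, and C1-C5 breaks. C4-C1 rises to a double bond, C5-C9 rises to a double bond, and the triple bond C9-C3 drops to a double bond. Count the reacting atoms round, H4, C4, C1, C5, C9, C3, and you have a ring of six atoms at the transition state.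

What would one expect from the structures alone? A forecaster who saw no numbers reasoned that the cost should be great, since a strong carbon-carbon single bond must be given up. The forecaster thought the alkyne carbon a poor place to deliver a hydrogen, and it thought that nothing in the molecule could help. It expected the products to carry no special stabilization, so the step should run uphill. From that the forecaster concluded that the transition state should be late. Within the hydrogen transfer, the forecaster reasoned that C4-H4 should stretch before C3-H4 builds up, because the alkyne carbon would only bind the hydrogen once it had left C4 appreciably. The forecaster pictured one passage with no intermediate, so the path should run in one stage.

Two conventions are needed for following the path. On the energies, barriers are counted from the minimum at the reactant end of the path; unless something else is named they are given in electronic energy, in the gas phase, at B3LYP-D3(BJ)/def2-SVP. On the bonds, by bond order is meant the Wiberg bond order in the IAO basis.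

Look at the start of the stretch, at where H4 stands between its two carbons and at the bond that links the two methylene groups: at 1% of the stretch of the path in which the bonds change the electronic energy at B3LYP-D3(BJ)/def2-SVP in the gas phase is 22.4 kcal/mol above the minimum at the reactant end of the path, with C3-H4 at 1.90 Å (bond order 0.05), C4-H4 at 1.10 Å (0.90), C1-C5 at 1.67 Å (0.93).

Where does the top of the path lie? The calculation gives a barrier of 53.9 kcal/mol in electronic energy above the minimum at the reactant end of the path at B3LYP-D3(BJ)/def2-SVP in the gas phase. A second treatment on the same geometry gives a barrier of 61.3 kcal/mol in electronic energy above the minimum at the reactant end of the path at ωB97M-V/def2-TZVP//B3LYP-D3(BJ)/def2-SVP in the gas phase. On the height, the blind forecast of 58.0 kcal/mol for the barrier in electronic energy above the minimum at the reactant end of the path at B3LYP-D3(BJ)/def2-SVP in the gas phase came out 4.1 kcal/mol too high. As for the place of the top along the path, the transition state comes at 51% of the stretch of the path in which the bonds change. On its character, the blind forecast that the transition state would be late does not hold: judged by how far the bond changes have come, the transition state is central.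

Do the two bonds to H4 change one after the other? The calculation says that C4-H4 reaches half of its change at 47% of the stretch of the path in which the bonds change, and that C3-H4 reaches half of its change at 48% of that stretch. On the sequence, the blind forecast that C4-H4 would change before C3-H4 along the path stays open: the calculation does not settle it.

On the form of the path as a whole, the forecast that the path would run in one stage holds: the path has a single stage.

Finally go to the product end and look at the same three distances again, with H4 now beside C3 and the two fragments moving apart: at 98% of the stretch of the path in which the bonds change the electronic energy at B3LYP-D3(BJ)/def2-SVP in the gas phase is 36.6 kcal/mol above the minimum at the reactant end of the path, with C3-H4 at 1.10 Å (bond order 0.88), C4-H4 at 2.06 Å (0.04), C1-C5 at 2.49 Å (0.07).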